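The forecaster's first thought on seeing the structures: the forecaster pictured a dipole adding across a ring double bond, with both new bonds made at one saddle point. I start from there and retell it before I look at anything computed.

First the drawing, which I can read for myself. One molecule is `[O-:8][N+:9]#[C:3]Br`, a chain of bromine, carbon, nitrogen and oxygen, with a formal plus on nitrogen and a formal minus on oxygen. The other is `CO[C:2]1=[CH:7]CCC1=O`, a five-membered carbon ring with a ketone, a double bond next to it, and a methoxy group on the alkene carbon that sits beside the carbonyl. Partner A is `[O-:8][N+:9]#[C:3]Br`, which bears C3, O8 and N9, and partner B is `CO[C:2]1=[CH:7]CCC1=O`, which bears C2 and C7. C3-C2 forms. O8-C7 forms. The product is `CO[C@:2]12C(=O)CC[C@H:7]1[O:8][N:9]=[C:3]2Br`, two rings sharing the C2-C7 edge. C2 bears the methoxy group and the carbonyl carbon. C7 bears a hydrogen.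

Now the forecaster's reasoning. The forecaster reasoned that the ketone and the methoxy group would pull on the alkene in opposite directions and partly cancel. It reasoned that the alkene should therefore behave as an ordinary partner, without a pronounced polar character. The forecaster thought the bromine on C3 would shift the dipole's frontier orbitals down a bit and help slightly. On the lengths, the forecaster argued that C2, being fully substituted, should accept its new carbon-carbon bond with some reluctance. That bond's forming length was expected to stretch toward the oxygen-carbon one, and the forecaster expected the carbon-carbon distance to stay the shorter of the two. On the barrier, the forecaster assumed that additions of this kind onto cyclic alkenes would have a familiar range of electronic barriers. It reasoned that the substitution at C2 and the mediocre electronic match should place this case in the upper part of that range. On the look of the saddle point, the forecaster judged that the forming bonds should still be stretched beyond their final lengths, and it concluded that the transition state would be central.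

That is the forecast. I commit to the order of my questions: geometry, then bond orders, then energy.

Geometry. The reacting atoms C3, N9, O8, C7 and C2 form a ring of five atoms at the saddle point. I take the carbon-carbon contact. The optimised structure has C3-C2 at 2.24 Å at the transition state, against C3-C2 at 1.52 Å at the product end of the path. The blind forecast of 2.25 Å for C3-C2 at the transition state is 0.01 Å longer than the calculated value and counts as a hit.

The oxygen-carbon contact is my next stop. Here the saddle point shows O8-C7 at 2.24 Å, and the path ends with O8-C7 at 1.45 Å at the product end of the path. On this distance, the blind forecast of 2.35 Å for O8-C7 at the transition state is 0.11 Å longer than the calculated value and counts as a hit.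

Lengths alone do not tell me how much bonding is there. I need bond orders, and I need to say what I mean by them: by bond order is meant the Wiberg bond order in the IAO basis, by charge the IAO charge, at B3LYP-D3(BJ)/def2-SVP. For the two new contacts, the bond order of C3-C2 at the transition state, 0.25, and that of O8-C7, 0.26, are about the same. I also check the bonds inside the partners. The calculation finds a bond order of 2.04 for C3-N9 at the transition state and a bond order of 1.44 for C2-C7. As a measure of progress, the two forming bonds have made 27% of their change in bond order on average. Where does that put the saddle point along the path? The blind forecast that the transition state would be central does not hold: this is an early transition state.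

Energy comes next. A convention before any value: unless something else is named, an energy here is an electronic energy at ωB97M-V/def2-TZVP on geometries from B3LYP-D3(BJ)/def2-SVP in the gas phase, and a barrier is counted from the separated molecules. I begin with what it costs to bend each partner into its saddle-point shape. In the computed breakdown, the 20.8 kcal/mol of electronic energy to distort partner A, the 5.3 kcal/mol of electronic energy to distort partner B and the electronic interaction energy of -19.1 kcal/mol between them add up to the barrier of 7.0 kcal/mol in electronic energy above the separated molecules at B3LYP-D3(BJ)/def2-SVP in the gas phase.

How does the whole step end? Computed for the ring closure is a -48.3 kcal/mol reaction energy in electronic energy between the separate, relaxed molecules of the two sides at ωB97M-V/def2-TZVP//B3LYP-D3(BJ)/def2-SVP in the gas phase.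

Then the climb itself, which is the energy I care about. The saddle point stands at a barrier of 12.0 kcal/mol in electronic energy above the separated molecules at ωB97M-V/def2-TZVP//B3LYP-D3(BJ)/def2-SVP in the gas phase. The blind forecast of 13.5 kcal/mol for the barrier in electronic energy above the separated molecules at ωB97M-V/def2-TZVP//B3LYP-D3(BJ)/def2-SVP in the gas phase lies 1.5 kcal/mol over the calculated value and counts as a hit.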